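How does a hydroxyl group shift from one carbon to another two positions along when the only ring available for the transfer has four members? The case is `C=[C:9]=[C:4](O)[C:2](N)(O)[OH:8]>>C=[C:9]([OH:8])/[C:4](O)=[C:2](\N)O`.

In the reactant `C=[C:9]=[C:4](O)[C:2](N)(O)[OH:8]`, C2 is a saturated carbon bearing an amino group and two hydroxyl groups, one of which holds O8. C2 is attached to C4, which carries a hydroxyl group of its own and is one terminus of an allene. C9 is the central allene carbon, doubly bonded both to C4 and to a terminal methylene group. In the product `C=[C:9]([OH:8])/[C:4](O)=[C:2](\N)O`, O8 sits on C9. Two bonds are therefore exchanged: C9-O8 forms and C2-O8 breaks. The carbon frame adjusts around them: C4-C9 drops to a single bond, and C4-C2 rises to a double bond. The terminal methylene double bond is drawn unchanged on both sides. The reacting atoms C2, C4, C9 and O8 close a ring of four atoms at the saddle point.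

What the drawings leave open is how the oxygen is held between its two carbons at that point. On distance, the calculation gives a plain comparison: C2-O8 at the transition state, 2.10 Å, is longer than C9-O8, 1.91 Å. How far has each of the two bonds come? Bond orders are the measure used for this; the charges are IAO charges and the bond orders are of Wiberg's kind, in the IAO basis, at B3LYP-D3(BJ)/def2-SVP on the data set's geometries. The calculation gives a C9-O8 bond order of 0.43 at the transition state and a C2-O8 bond order of 0.32. On how far each has come: C9-O8 has made 41% of its change in bond order, and C2-O8 has made 68% of its change in bond order. By this measure, at the transition state, C2-O8 is further along than C9-O8. Does the carbon frame show its reorganisation in the same picture? The calculation gives a C4-C9 bond order of 1.58 at the transition state and a C4-C2 bond order of 1.06. Where does charge sit while O8 is held by two partial bonds? The calculation assigns a charge of -0.66 e on O8, alongside a charge of 0.45 e on C2 and a charge of 0.10 e on C9. As to which side the saddle point looks like, the two forming and breaking bonds have made 54% of their change in bond order on average, and this is a central transition state.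

The energies need their convention stated: what follows is electronic energy at B3LYP-D3/TZVP in the gas phase wherever nothing else is named, with each barrier counted from the reactant as the data set optimised it on its own. The energies are the RGD1 data set's own, at B3LYP-D3/TZVP; the set assigned the saddle point to this reaction with a trained classifier and reports no path followed from it at a DFT level; bond orders and charges are ours, at B3LYP-D3(BJ)/def2-SVP on the data set's geometries. How high is the climb to this four-membered arrangement? The calculation gives a barrier of 55.4 kcal/mol in electronic energy at B3LYP-D3/TZVP in the gas phase (above the reactant as the data set optimised it on its own). For the two sides against each other it gives a reaction energy of -17.5 kcal/mol in electronic energy at B3LYP-D3/TZVP in the gas phase (between the molecules of the two sides, each as the data set optimised it on its own). For the way back, the calculation gives a 73.0 kcal/mol reverse barrier in electronic energy at B3LYP-D3/TZVP in the gas phase (above the product as the data set optimised it on its own).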